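`C1CO[B:4]([CH2:1][C:6]#[CH:2])O1.Fc1ccc([CH:3]=[O:5])cc1`

The ring to keep in mind: six reacting atoms, running B4, C1, C6, C2, C3, O5 and back to B4, in the step `C1CO[B:4]([CH2:1][C:6]#[CH:2])O1.Fc1ccc([CH:3]=[O:5])cc1>>Fc1ccc([C@H:3]([CH:2]=[C:6]=[CH2:1])[O:5][B:4]2OCCO2)cc1`. As drawn, from left to right, this step is a propargylboration of an aldehyde, in which the far end of the triple bond takes the carbonyl carbon over a ring of six. Partner A is `[CH:2]#[C:6][CH2:1][B:4]1OCCO1`, which bears C1, C2, B4 and C6, and partner B is `[O:5]=[CH:3]c1ccc(F)cc1`, which bears C3 and O5.

Reading the drawing: C2-C3 forms, B4-O5 forms, and C1-B4 breaks. Three more bonds change along the way. C2-C6 goes from triple to double, C6-C1 rises to a double bond, and O5-C3 drops to a single bond. That leaves C1, C6 and C2 as an allene chain in the product, with C1 as its methylene end. Neighbours: C1 starts out joined to B4 and C6, and C2 is the alkyne end with one hydrogen. B4 carries two ring oxygens besides C1. C3 bears one hydrogen and the fluorinated aromatic ring.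

Open points for the saddle point. How long are the three bonds there? How far has each come, and in what sequence? Which partner gives electrons? What does the bending cost, and how high is the barrier?

Geometry comes next. The saddle point shows lengths of 2.16 Å for C2-C3 and 1.52 Å for B4-O5 and 1.77 Å for C1-B4 at the transition state. For scale, the path has C1-B4 at 1.58 Å at the reactant end of the path and C2-C3 at 1.52 Å at the product end of the path.

Before any talk of progress: bond orders are Wiberg bond orders in the IAO basis and charges are IAO charges, at B3LYP-D3(BJ)/def2-SVP. B4-O5 has covered 66% of the way to its product bond order at the transition state. C2-C3 has covered 33% of the way to its product bond order. C1-B4 has covered 33% of the way to its product bond order. As for the sequence, along the path B4-O5 changes before C1-B4. Along the path the bonds change in one stage, and the saddle point is central.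

Now the electrons: partner B has given up 0.09 e of charge at the transition state, and partner A has taken up 0.09 e of charge at the transition state.

On to energies. Unless something else is named, barriers are counted from the separated molecules and given in electronic energy, in the gas phase, at ωB97M-V/def2-TZVP//B3LYP-D3(BJ)/def2-SVP. For the bending of the two partners, the calculation has this comparison: the electronic distortion energy of partner A at B3LYP-D3(BJ)/def2-SVP in the gas phase, 46.7 kcal/mol, is larger than that of partner B, 11.4 kcal/mol. Against that bill stands an electronic interaction energy of -52.6 kcal/mol between the two distorted partners at the transition state at B3LYP-D3(BJ)/def2-SVP in the gas phase.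

How high is the climb? The computed saddle point lies at a 12.3 kcal/mol barrier above the separated molecules, in electronic energy at ωB97M-V/def2-TZVP//B3LYP-D3(BJ)/def2-SVP in the gas phase.

And where does the step end? It ends with a reaction energy of -38.3 kcal/mol between the separate, relaxed molecules of the two sides, in electronic energy at ωB97M-V/def2-TZVP//B3LYP-D3(BJ)/def2-SVP in the gas phase.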